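In `C/[N:8]=[C:1](C1OCCO1)/[CH:6]=[C:7](/C)[O:9][C:4](C)=O>>C[N:8](/[C:1](C1OCCO1)=[CH:6]\[C:7](C)=[O:9])[C:4](C)=O`, the bond to be made is N8-C4 and the bond to be broken is O9-C4. The step drawn here, read from left to right, is a 1,5-shift of an acyl group from oxygen to nitrogen. The reactant joins an imine to an enol ester, and it is neutral, as is the product, an isomer of it. N8 carries a methyl group and is doubly bonded to C1. C1 carries a dioxolane ring, a five-membered cyclic acetal attached through the carbon between its two oxygens, and is singly bonded to C6. C6 bears one hydrogen and is doubly bonded to C7. C7 carries a methyl group and O9. The five atoms N8, C1, C6, C7 and O9 form a chain of alternating double and single bonds. O9 links that chain to C4, the carbonyl carbon of an acetyl group, which bears a methyl group and a carbonyl oxygen. In the product, the acetyl group stands on N8, which now bears C1, the methyl group and C4 as an amide nitrogen. N8-C1 drops to a single bond and C1-C6 rises to a double bond, giving an enamide. C6-C7 drops to a single bond and C7-O9 rises to a double bond, and O9 is now the oxygen of a methyl ketone at C7. On geometries from B3LYP-D3(BJ)/def2-SVP throughout: electronic energies in the gas phase, with barriers from the reactant at its lowest located minimum. Between B3LYP-D3(BJ)/def2-SVP and B3LYP-D3(BJ)/def2-TZVP this step's barrier moves by +0.7 kcal/mol: from 6.9 kcal/mol to 7.6 kcal/mol. Of its class 146 steps are computed alike: for them that move has a median of +2.0 kcal/mol, and eight of ten lie between +0.8 kcal/mol and +2.7 kcal/mol: this step lies under the lower end of that span. The barrier at B3LYP-D3(BJ)/def2-TZVP of a next step computed alike is estimated by its barrier at B3LYP-D3(BJ)/def2-SVP with the class's median added, give or take 1.2 kcal/mol: the sum lay that near in eight of ten or more of the steps counted. This step's own barriers, 6.9 kcal/mol at B3LYP-D3(BJ)/def2-SVP and 7.6 kcal/mol at B3LYP-D3(BJ)/def2-TZVP, differ by 0.7 kcal/mol; the sum with the median, 8.9 kcal/mol, is 1.3 kcal/mol off, outside the allowance; on this step the median added makes the miss larger, not smaller. This step belongs to the 146 steps counted.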